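The reaction `[F-:1].C[S@+:9](Cc1ccccc1)[CH3:6]>>[F:1][CH3:6].C[S:9]Cc1ccccc1` brings together a bare fluoride anion, `[F-:1]`, and a sulfonium cation, `C[S+:9]([CH3:6])Cc1ccccc1`. In the cation S9 bears the formal positive charge and three carbon groups: the methyl carbon C6, a second methyl group and a benzyl group, whose phenyl ring is separated from sulfur by one methylene carbon. As drawn, the F1-C6 bond forms and the C6-S9 bond breaks, which leaves the neutral molecules `CF` and `CSCc1ccccc1`.

From the structures alone, one would expect a substitution at an open methyl carbon with a leaving group that departs as a neutral sulfide. The forecaster reasoned that the loss of both charges and the exchange of a weak bond to sulfur for a strong bond to fluorine should release much energy, and it reasoned that the polar medium would damp this release by stabilising the separated ions. For the climb, the forecaster assumed that fluoride would give up part of its stabilisation by the medium, and that this would be the main cost. It thought that the attraction between the two ions should pull the saddle point toward the separated ions in energy.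

A convention is needed at this point: what follows is electronic energy at ωB97M-V/def2-TZVP on geometries from B3LYP-D3(BJ)/ma-def2-SVP (with p functions on hydrogen) in a conductor-like polarizable continuum model of acetonitrile wherever nothing else is named, with each barrier counted from the separated molecules; the geometries were optimised in that medium too. For the saddle point of the methyl transfer the calculation gives a barrier in electronic energy above the separated molecules at ωB97M-V/def2-TZVP//B3LYP-D3(BJ)/ma-def2-SVP (with p functions on hydrogen) in a conductor-like polarizable continuum model of acetonitrile that comes to 11.2 kcal/mol. On this climb, the blind forecast of 6.0 kcal/mol for the barrier in electronic energy above the separated molecules at ωB97M-V/def2-TZVP//B3LYP-D3(BJ)/ma-def2-SVP (with p functions on hydrogen) in a conductor-like polarizable continuum model of acetonitrile was 5.2 kcal/mol too low. The two sides of the equation are linked by a reaction energy in electronic energy between the separate, relaxed molecules of the two sides at ωB97M-V/def2-TZVP//B3LYP-D3(BJ)/ma-def2-SVP (with p functions on hydrogen) in a conductor-like polarizable continuum model of acetonitrile that comes to -20.2 kcal/mol. The blind forecast of -38.0 kcal/mol for the reaction energy in electronic energy between the separate, relaxed molecules of the two sides at ωB97M-V/def2-TZVP//B3LYP-D3(BJ)/ma-def2-SVP (with p functions on hydrogen) in a conductor-like polarizable continuum model of acetonitrile was 17.8 kcal/mol too low.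

The same saddle point can be quoted in other kinds of energy. With the vibrational ground state included, going from electronic energy to electronic energy with zero-point energy at B3LYP-D3(BJ)/ma-def2-SVP (with p functions on hydrogen) in a conductor-like polarizable continuum model of acetonitrile moves the barrier, counted from the separated molecules, by 0.4 kcal/mol, which counts as about the same. The enthalpy of activation is the difference in heat content between the transition state and its reference, that is, electronic energy plus zero-point and thermal terms. For this step, going from electronic energy to enthalpy at B3LYP-D3(BJ)/ma-def2-SVP (with p functions on hydrogen) in a conductor-like polarizable continuum model of acetonitrile moves the barrier, counted from the separated molecules, by 0.7 kcal/mol, which counts as about the same. The free energy comes next, and the optimised structures with their frequencies lead to a barrier in free energy (harmonic, 1 atm) above the separated molecules at ωB97M-V/def2-TZVP//B3LYP-D3(BJ)/ma-def2-SVP (with p functions on hydrogen) in a conductor-like polarizable continuum model of acetonitrile that comes to 17.3 kcal/mol. With the low modes treated differently, going from electronic energy to free energy (low modes after Grimme, 1 atm) at B3LYP-D3(BJ)/ma-def2-SVP (with p functions on hydrogen) in a conductor-like polarizable continuum model of acetonitrile raises the barrier, counted from the separated molecules, by 6.6 kcal/mol. With the other standard state, the harmonic value becomes a barrier in free energy (harmonic, 1 M) above the separated molecules at ωB97M-V/def2-TZVP//B3LYP-D3(BJ)/ma-def2-SVP (with p functions on hydrogen) in a conductor-like polarizable continuum model of acetonitrile that comes to 15.4 kcal/mol.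

The remaining choice is the starting point of the count. Anion and cation form a complex on the way to the saddle point, and counting from it yields a barrier in electronic energy above the complex of the two partners at ωB97M-V/def2-TZVP//B3LYP-D3(BJ)/ma-def2-SVP (with p functions on hydrogen) in a conductor-like polarizable continuum model of acetonitrile that comes to 22.8 kcal/mol. The free energy from that starting point is a barrier in free energy (harmonic, 1 atm) above the complex of the two partners at ωB97M-V/def2-TZVP//B3LYP-D3(BJ)/ma-def2-SVP (with p functions on hydrogen) in a conductor-like polarizable continuum model of acetonitrile that comes to 21.1 kcal/mol.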